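`Clc1ccc([C:4]2=[CH:1][C@H:11]3[CH:7]=[CH:6][C@@H:5]2[CH2:10][CH2:8]3)cc1`

What is the barrier of this step, and how does its value depend on where the count starts, on the level of theory and on the medium?

The para-chlorophenyl group sits on C4, an alkene carbon bonded to the bridgehead C5. C1, the other end of that double bond, is bonded to the bridgehead C11. A second double bond joins C6 and C7 and links the same two bridgeheads on another side. The third link between them is a saturated bridge of two methylene carbons: C5 carries C10, and C11 carries C8. Neither bridge carbon bears a substituent. The reaction as drawn is `Clc1ccc([C:4]2=[CH:1][C@H:11]3[CH:7]=[CH:6][C@@H:5]2[CH2:10][CH2:8]3)cc1>>Clc1ccc(-[c:4]2[cH:1][cH:11][cH:7][cH:6][cH:5]2)cc1.[CH2:10]=[CH2:8]`. Two bonds break, C11-C8 and C5-C10. C10-C8 rises to a double bond and leaves as the alkene, and the remaining carbons of the bicycle end up in a new benzene ring with the para-chlorophenyl group on C4.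

The step drawn here, read from left to right, is a retro-Diels-Alder loss of an alkene from a bicyclooctadiene to an arene.

The forecaster reasoned that a cycloreversion forming an arene should be considerably easier than an ordinary one. It reasoned that the saddle point should already gain part of the stabilisation of the new ring. The forecaster expected the step to run strongly downhill even in electronic energy. It reasoned that a new arene ring and a new alkene double bond should outweigh the two lost single bonds.

What follows is electronic energy at ωB97M-V/def2-TZVP on geometries from B3LYP-D3(BJ)/def2-SVP in the gas phase wherever nothing else is named, with each barrier counted from the reactant at its lowest located minimum.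

On the height of the saddle point, the calculation gives a 35.5 kcal/mol barrier in electronic energy above the reactant at its lowest located minimum at ωB97M-V/def2-TZVP//B3LYP-D3(BJ)/def2-SVP in the gas phase. The blind forecast of 34.0 kcal/mol for the barrier in electronic energy above the reactant at its lowest located minimum at ωB97M-V/def2-TZVP//B3LYP-D3(BJ)/def2-SVP in the gas phase was 1.5 kcal/mol too low, which counts as a hit.

The reactant end of the path is a starting point of its own. Counted from there, the climb comes out as a 35.4 kcal/mol barrier in electronic energy above the minimum at the reactant end of the path at ωB97M-V/def2-TZVP//B3LYP-D3(BJ)/def2-SVP in the gas phase.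

The same structures can also be taken through other functionals and basis sets. The barrier in electronic energy above the reactant at its lowest located minimum in the gas phase, always with the saddle point and the minima on both sides as optimised at B3LYP-D3(BJ)/def2-SVP, comes to 29.4 kcal/mol at B3LYP-D3(BJ)/def2-SVP, 26.7 kcal/mol at B3LYP-D3(BJ)/def2-TZVP, 33.3 kcal/mol at PBE0-D3(BJ)/def2-TZVP and 35.5 kcal/mol at ωB97M-V/def2-TZVP. Two shifts start from the level of the geometries. The first concerns the basis set: going from B3LYP-D3(BJ)/def2-SVP to B3LYP-D3(BJ)/def2-TZVP//B3LYP-D3(BJ)/def2-SVP, in electronic energy in the gas phase, lowers the barrier, counted from the reactant at its lowest located minimum, by 2.7 kcal/mol. The second changes functional and basis set: going from B3LYP-D3(BJ)/def2-SVP to PBE0-D3(BJ)/def2-TZVP//B3LYP-D3(BJ)/def2-SVP, in electronic energy in the gas phase, raises the barrier, counted from the reactant at its lowest located minimum, by 3.9 kcal/mol.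

Continuum solvent models come last. Going from the gas phase to a conductor-like polarizable continuum model of acetonitrile at B3LYP-D3(BJ)/def2-SVP, in electronic energy, moves the barrier, counted from the reactant at its lowest located minimum, by 0.4 kcal/mol, which counts as about the same. The second model of that solvent gives this: going from the gas phase to the SMD (solvation model based on density) continuum model of acetonitrile at B3LYP-D3(BJ)/def2-SVP, in electronic energy, moves the barrier, counted from the reactant at its lowest located minimum, by 0.2 kcal/mol, which counts as about the same. For the other solvent, going from the gas phase to a conductor-like polarizable continuum model of toluene at B3LYP-D3(BJ)/def2-SVP, in electronic energy, moves the barrier, counted from the reactant at its lowest located minimum, by 0.2 kcal/mol, which counts as about the same. With its second model, going from the gas phase to the SMD (solvation model based on density) continuum model of toluene at B3LYP-D3(BJ)/def2-SVP, in electronic energy, moves the barrier, counted from the reactant at its lowest located minimum, by 0.5 kcal/mol, which counts as about the same.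

Last comes where the step leads. The path ends with a reaction energy of -1.1 kcal/mol in electronic energy between the minima at the two ends of the path at ωB97M-V/def2-TZVP//B3LYP-D3(BJ)/def2-SVP in the gas phase. The geometry's own level has a reaction energy of -5.2 kcal/mol in electronic energy between the minima at the two ends of the path at B3LYP-D3(BJ)/def2-SVP in the gas phase. The calculation also holds a reaction energy of 1.4 kcal/mol in electronic energy between the separate, relaxed molecules of the two sides at ωB97M-V/def2-TZVP//B3LYP-D3(BJ)/def2-SVP in the gas phase. The blind forecast of -32.0 kcal/mol for the reaction energy in electronic energy between the separate, relaxed molecules of the two sides at ωB97M-V/def2-TZVP//B3LYP-D3(BJ)/def2-SVP in the gas phase was 33.4 kcal/mol too low.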